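Look for the bonds that have to be made and broken between the labelled atoms in this reaction: `CCS[C@@H]1C[C@H:5]2[C:7](C(=O)OC)=[CH:4][C@@H:3]1[C:2](=O)[O:6]2>>CCS[C@@H]1C[CH:5]=[C:7](C(=O)OC)[CH:4]=[CH:3]1.O=[C:2]=[O:6]`. As drawn, from left to right, this step is a retro-Diels-Alder loss of carbon dioxide from the bicyclic adduct of a 2-pyrone and an alkene.

What are you looking at on the left? Going round the carbocycle, you meet six atoms: C3, C4, C7, C5, a methylene carbon and a carbon bearing the ethylthio group, which closes the ring back to C3. C3 and C5 are the bridgeheads, each with one hydrogen, and a lactone bridge spans them. C2 is bonded to C3 and carries the carbonyl oxygen; O6 links C2 to C5. The remaining bridge is the carbon-carbon double bond between C4 and C7. C4 bears a hydrogen, and C7 bears the methyl ester group.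

Which bonds break? You need two, one at each bridgehead: C3-C2 and C5-O6. And which bonds form? Between atoms that were apart, none: every bond that gains order links atoms that are already neighbours. C2 and O6 leave with the carbonyl oxygen as carbon dioxide, and there O6-C2 rises to a double bond.

What is new in the ring you keep? It is now a conjugated cyclohexadiene. C3-C4 rises to a double bond, C7-C5 rises to a double bond, and C4-C7 drops to a single bond. C3 and C5 have each lost their bridge partner and now bear one hydrogen as alkene carbons.

The two barriers are taken from the reactant at its lowest located minimum; one level serves throughout, B3LYP-D3(BJ)/def2-SVP, for geometries and harmonic frequencies too; free energies are for an ideal gas at 1 atm, 298.15 K; in this class one molecule passes through the saddle point. A free energy of activation holds more than the electronic barrier: the changes in zero-point energy and thermal enthalpy, and the entropy change times minus the temperature. This step has an electronic barrier of 33.5 kcal/mol; in free energy it stands at 28.9 kcal/mol: a correction of -4.6 kcal/mol. Four in five of 244 counted steps of the class show a correction from -3.5 kcal/mol to -2.6 kcal/mol, median -3.0 kcal/mol; this step's correction lies under that range. On a further step of the class take 3.0 kcal/mol off the electronic barrier and keep a margin of 0.5 kcal/mol: that held in at least four of five counted steps. 33.5 kcal/mol less 3.0 kcal/mol leaves 30.5 kcal/mol; computed: 28.9 kcal/mol; the gap, 1.6 kcal/mol, lies outside the margin.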